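`CC[C:8]#[N+:9][O-:2].COC(=O)[C:3](SC)=[CH2:7]`

Begin with the ring, and take nothing on trust. Five atoms carry the change: O2, N9 and C8 of the nitrile oxide `CCC#[N+][O-]`, and C7 and C3 of the alkene `C=C(SC)C(=O)OC`. With labels the whole reaction is `CC[C:8]#[N+:9][O-:2].COC(=O)[C:3](SC)=[CH2:7]>>CC[C:8]1=[N:9][O:2][C@@:3](SC)(C(=O)OC)[CH2:7]1`. In the nitrile oxide, C8 bears an ethyl group and is drawn with a triple bond to N9, which holds a formal positive charge; O2 holds the formal negative charge. In the alkene, C7 is a methylene end, and C3 bears both a methylthio group and a methyl ester group.

What has to happen can be read off the drawings. Two bonds form: C8-C7 is a new bond between carbons, and O2-C3 closes the ring at the substituted carbon. The bond C8-N9 drops to a double bond, and C7-C3 drops to a single bond. The product `CC[C:8]1=[N:9][O:2][C@@:3](SC)(C(=O)OC)[CH2:7]1` is a five-membered heterocycle in which C3 has become a stereocentre.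

The drawings leave three things open. Do the two new bonds change together or one after the other? Where on the path does the transition state lie? How high is the barrier?

Before any number can be trusted, its meaning has to be fixed. On the bonds, the bond orders are of Wiberg's kind, in the IAO basis and the charges are IAO charges. On the energies, what follows is electronic energy at B3LYP-D3(BJ)/def2-SVP in the gas phase wherever nothing else is named, with each barrier counted from the complex of the two partners.

Now walk the path from the reactant end. What needs to be known at the outset is how far C8 stands from C7, how far O2 stands from C3, and what the energy is there. In the calculation, at 3% of the stretch of the path in which the bonds change the electronic energy at B3LYP-D3(BJ)/def2-SVP in the gas phase is 6.4 kcal/mol above the complex of the two partners, with C8-C7 at 2.49 Å (bond order 0.08), O2-C3 at 2.77 Å (0.04).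

The next thing to know is where the top of the path lies. According to the computed path, the transition state lies at 26% of the stretch of the path in which the bonds change. How high is that top? The saddle point stands for a 10.3 kcal/mol barrier in electronic energy above the complex of the two partners at B3LYP-D3(BJ)/def2-SVP in the gas phase. A sceptic asks for a second opinion on the same geometry, and the second level returns a 14.2 kcal/mol barrier in electronic energy above the complex of the two partners at ωB97M-V/def2-TZVP//B3LYP-D3(BJ)/def2-SVP in the gas phase.

A height says nothing on sequence, and that question is still open. It can be put to each new bond separately: where does each one pass the midpoint of its own change? For the bond between carbons, C8-C7 reaches half of its change at 35% of the stretch of the path in which the bonds change. For the bond from oxygen, O2-C3 reaches half of its change at 68% of that stretch. As for the sequence itself, along the path C8-C7 changes before O2-C3.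

One check remains, at the product end. The things to look at are again the two new bonds in the ring, their lengths and bond orders, along with the energy. Close to the end of the walk, at 97% of the stretch of the path in which the bonds change the electronic energy at B3LYP-D3(BJ)/def2-SVP in the gas phase is 26.8 kcal/mol below the complex of the two partners, with C8-C7 at 1.52 Å (bond order 0.98), O2-C3 at 1.61 Å (0.80).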